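`c1c(C2OCCO2)[cH:2][cH:5][cH:3][c:11]1[O:10][CH2:7][CH:1]=[CH2:9]`

On the benzene ring of the starting ether, O10 sits on C11 and carries an allyl chain: the methylene end C7 is bonded to the oxygen, C1 is the inner alkene carbon and C9 the terminal one. C3 is a ring carbon next to C11 and carries a hydrogen. Across the ring from C3 stands the ring carbon that bears the five-membered cyclic acetal with its two oxygens. The step as drawn is `c1c(C2OCCO2)[cH:2][cH:5][cH:3][c:11]1[O:10][CH2:7][CH:1]=[CH2:9]>>C1=C(C2OCCO2)[CH:2]=[CH:5][C@H:3]([CH2:9][CH:1]=[CH2:7])[C:11]1=[O:10]`. As drawn, from left to right, this step is a Claisen-type [3,3]-sigmatropic rearrangement of an allyl vinyl or allyl aryl ether, sulfide or amine. C3-C9 forms and O10-C7 breaks. C11-O10 rises to a double bond, the carbonyl group of the product, and C7-C1 becomes the new alkene. C1-C9 drops to a single bond, as do C3-C11 and C3-C5, while C5-C2 rises to a double bond. C3 ends up carrying both a hydrogen and the allyl chain. At the saddle point, six of the eight labelled atoms form a ring, and its shape is a boat.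

The saddle point and the minima on both sides were optimised at B3LYP-D3(BJ)/def2-SVP; every other level here is a single point on those geometries. How high is the barrier, and how far does the number differ from level to level? Here the level is B3LYP-D3(BJ)/def2-SVP in the gas phase, energies are told in electronic energy and a barrier is measured from the reactant at its lowest located minimum, save where something else is named. On these structures the calculation arrives at a 38.6 kcal/mol barrier at B3LYP-D3(BJ)/def2-SVP in the gas phase, in electronic energy, above the reactant at its lowest located minimum. The step carries a reaction energy of 10.6 kcal/mol at B3LYP-D3(BJ)/def2-SVP in the gas phase, in electronic energy, between the reactant and the product, each at its lowest located minimum.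

A change of basis set alone leads to a 37.4 kcal/mol barrier at B3LYP-D3(BJ)/6-31G(d)//B3LYP-D3(BJ)/def2-SVP in the gas phase, in electronic energy, above the reactant at its lowest located minimum. From B3LYP-D3(BJ)/def2-SVP to B3LYP-D3(BJ)/6-31G(d)//B3LYP-D3(BJ)/def2-SVP the barrier, counted from the reactant at its lowest located minimum, falls by 1.2 kcal/mol; both barriers are in electronic energy in the gas phase. For the step as a whole, this level has a reaction energy of 9.8 kcal/mol at B3LYP-D3(BJ)/6-31G(d)//B3LYP-D3(BJ)/def2-SVP in the gas phase, in electronic energy, between the reactant and the product, each at its lowest located minimum. Now the dispersion term comes off, on the same basis set. The saddle point then lies at a 39.7 kcal/mol barrier at B3LYP/6-31G(d)//B3LYP-D3(BJ)/def2-SVP in the gas phase, in electronic energy, above the reactant at its lowest located minimum. Beside it stands a reaction energy of 11.1 kcal/mol at B3LYP/6-31G(d)//B3LYP-D3(BJ)/def2-SVP in the gas phase, in electronic energy, between the reactant and the product, each at its lowest located minimum. The remaining level has a different functional and a different basis set. There the computed result is a 46.7 kcal/mol barrier at M06-2X/def2-TZVP//B3LYP-D3(BJ)/def2-SVP in the gas phase, in electronic energy, above the reactant at its lowest located minimum. The step there carries a reaction energy of 11.9 kcal/mol at M06-2X/def2-TZVP//B3LYP-D3(BJ)/def2-SVP in the gas phase, in electronic energy, between the reactant and the product, each at its lowest located minimum. From B3LYP-D3(BJ)/def2-SVP to M06-2X/def2-TZVP//B3LYP-D3(BJ)/def2-SVP the barrier, counted from the reactant at its lowest located minimum, rises by 8.1 kcal/mol; both barriers are in electronic energy in the gas phase.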